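I begin with the drawing: `C/[CH:6]=[CH:1]/[CH:3]=[CH:2]\[C:9](c1ccncc1)=[C:5]=O>>C[C@H:6]1[CH:1]=[CH:3][CH:2]=[C:9](c2ccncc2)[C:5]1=O`. C5 is the ketene carbon, with the oxygen on one side and C9 on the other. C9 carries the pyridine ring. C6 stands at the other end of the chain and carries the methyl group. Between C6 and C9 lie C1, C3 and C2. C5 and C6 are the two ends that meet, so C5-C6 forms. C1-C6 drops to a single bond, and so does C2-C3. C5-C9 drops to a single bond as well. C3-C1 rises to a double bond. C9-C2 rises to a double bond. The product as drawn has a carbon ring of six atoms.

The step drawn here, read from left to right, is a six-electron ring closure of a dienylketene to a cyclohexa-2,4-dienone.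

How high is the barrier of this step? Which number earns that name? Where does the count start? I need a convention before I can answer. Unless something else is named, an energy here is an electronic energy at ωB97M-V/def2-TZVP on geometries from B3LYP-D3(BJ)/def2-SVP in the gas phase, and a barrier is counted from the reactant at its lowest located minimum.

I take the bare electronic energy as my anchor: the calculation gives a 12.5 kcal/mol barrier in electronic energy above the reactant at its lowest located minimum at ωB97M-V/def2-TZVP//B3LYP-D3(BJ)/def2-SVP in the gas phase. Zero-point energy comes next, and the saddle point stands at a 12.4 kcal/mol barrier in electronic energy with zero-point energy above the reactant at its lowest located minimum at ωB97M-V/def2-TZVP//B3LYP-D3(BJ)/def2-SVP in the gas phase. Going from electronic energy to electronic energy with zero-point energy at B3LYP-D3(BJ)/def2-SVP in the gas phase moves the barrier, counted from the reactant at its lowest located minimum, by 0.1 kcal/mol, which counts as about the same. I move on to enthalpy, with an 11.6 kcal/mol barrier in enthalpy above the reactant at its lowest located minimum at ωB97M-V/def2-TZVP//B3LYP-D3(BJ)/def2-SVP in the gas phase. Going from electronic energy to enthalpy at B3LYP-D3(BJ)/def2-SVP in the gas phase moves the barrier, counted from the reactant at its lowest located minimum, by 0.9 kcal/mol, which counts as about the same. Free energy is the next kind, and the harmonic treatment brings a 14.3 kcal/mol barrier in free energy (harmonic, 1 atm) above the reactant at its lowest located minimum at ωB97M-V/def2-TZVP//B3LYP-D3(BJ)/def2-SVP in the gas phase. Going from electronic energy to free energy (harmonic, 1 atm) at B3LYP-D3(BJ)/def2-SVP in the gas phase raises the barrier, counted from the reactant at its lowest located minimum, by 1.8 kcal/mol. Now the low modes: their treatment after Grimme brings a 13.7 kcal/mol barrier in free energy (low modes after Grimme, 1 atm) above the reactant at its lowest located minimum at ωB97M-V/def2-TZVP//B3LYP-D3(BJ)/def2-SVP in the gas phase. Going from electronic energy to free energy (low modes after Grimme, 1 atm) at B3LYP-D3(BJ)/def2-SVP in the gas phase raises the barrier, counted from the reactant at its lowest located minimum, by 1.2 kcal/mol.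

One setting remains, the standard state. A standard state is the reference at which a free energy is quoted: a fixed concentration for dissolved species, a fixed pressure for a gas. I change that reference now. The harmonic treatment brings a 14.3 kcal/mol barrier in free energy (harmonic, 1 M) above the reactant at its lowest located minimum at ωB97M-V/def2-TZVP//B3LYP-D3(BJ)/def2-SVP in the gas phase. The treatment after Grimme brings a 13.7 kcal/mol barrier in free energy (low modes after Grimme, 1 M) above the reactant at its lowest located minimum at ωB97M-V/def2-TZVP//B3LYP-D3(BJ)/def2-SVP in the gas phase.

Now the zero. One molecule reacts here, so the question is which minimum of that molecule I count from. Everything so far starts at the reactant's lowest minimum. The path has a minimum of its own at its reactant end. Counted from that point, the calculation has an 8.7 kcal/mol barrier in electronic energy above the minimum at the reactant end of the path at ωB97M-V/def2-TZVP//B3LYP-D3(BJ)/def2-SVP in the gas phase.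

I turn to where the step leads. The step shows a reaction energy in electronic energy between the minima at the two ends of the path at B3LYP-D3(BJ)/def2-SVP in the gas phase that comes to -29.2 kcal/mol. The step also shows a reaction energy in electronic energy between the minima at the two ends of the path at ωB97M-V/def2-TZVP//B3LYP-D3(BJ)/def2-SVP in the gas phase that comes to -28.9 kcal/mol.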